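Start with the groups around the reacting atoms in `c1cccc2ccc(CCC(=O)c3c(cc([c:1]c3OC[CH:7]=[CH2:8])C(C)C)O[C@@H]3O[C@H](CO)[C@H]([C@@H]([C@H]3O)O)O)cc21>>c1cc2ccccc2cc1CCC(c1c(cc([c:1]2[CH2:8][CH:7]COc12)C(C)C)O[C@H]1[C@@H]([C@@H](O)[C@H](O)[C@@H](CO)O1)O)=O`. C1 is the carbon of the benzene ring that carries the unpaired electron, and its two ring neighbours bear the isopropyl group and the allyl ether oxygen. C7 and C8 are the alkene carbons of that allyl group: C8 is the methylene end, and C7 is bonded to the methylene next to oxygen. The ketone chain with its naphthalene sits on the next ring carbon along from the ether oxygen, and the sugar's oxygen sits beside the ketone chain. The reaction is a six-membered ring closure by an aryl radical onto an allyl group. The bond C8-C1 forms, and C8-C7 drops to a single bond. In the product the unpaired electron sits on C7, inside the new ring that holds the ether oxygen.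

What does the alkene bond look like before anything happens? The reactant has C8-C7 at 1.32 Å at the path's reactant end. How long is the forming bond at the saddle point, and what has become of C8-C7 there? The calculation yields C8-C1 at 2.31 Å in the transition structure, next to C8-C7 measuring 1.35 Å in the transition structure. And with the ring closed? The product carries C8-C1 of length 1.52 Å in the path's last minimum, beside C8-C7 of length 1.49 Å at the product end.

Now the energies. For these, barriers count from the path's first minimum, in gas-phase free energy (298 K, 1 atm, low modes treated after Grimme). The source of the coordinates and energies is OrbMol v2, a neural network potential. How high is the climb? This ring closure has a barrier that comes to 8.0 kcal/mol. Where does the product lie? The step comes out with a reaction energy that comes to -32.8 kcal/mol from the first minimum to the last. One initial conformer lies behind the barrier. The potential aims to copy ωB97M-V in def2-TZVPD.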